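In `Cl[C:7]#[N+:8][O-:6].CO[C@H](C)[CH:5]=[O:3]>>CO[C@H](C)[C@H:5]1[O:6][N:8]=[C:7](Cl)[O:3]1` two bonds have to be made, C7-O3 and O6-C5, and none has to be broken outright. As drawn, from left to right, this step is a 1,3-dipolar cycloaddition of a nitrile oxide to a carbonyl group. The nitrile oxide `Cl[C:7]#[N+:8][O-:6]` is a chain of three atoms, C7, N8 and O6, with a chlorine on C7, a formal positive charge on N8 and a formal negative charge on O6. The aldehyde `CO[C@H](C)[CH:5]=[O:3]` reacts at its carbonyl group: C5 carries a hydrogen and is double-bonded to O3, and its remaining neighbour is a stereocentre bearing a methoxy group and a methyl group. O3-C5 drops to a single bond. C7-N8 is a triple bond in the nitrile oxide and a double bond in the product `CO[C@H](C)[C@H:5]1[O:6][N:8]=[C:7](Cl)[O:3]1`, where N8 and O6 carry no formal charge. That product is a five-membered ring of C5, O6, N8, C7 and O3. C5 is drawn there as a new stereocentre with a defined configuration, right beside the stereocentre of the aldehyde. Every barrier is taken from the separated molecules; all barriers rest on electronic energies from B3LYP-D3(BJ)/def2-SVP; a solvent model enters by single points alone, on the geometries optimised in the gas phase. For this step the calculation gives a barrier of 6.1 kcal/mol in the gas phase and of 7.7 kcal/mol in a conductor-like polarizable continuum model of toluene: a change of +1.6 kcal/mol. Taking the 72 counted steps of the class together, eight of ten shifts lie from +1.2 kcal/mol to +1.9 kcal/mol, around a median of +1.5 kcal/mol; this step is one of the counted; it lies within that span. With a further step of the class in view, the barrier in the gas phase plus 1.5 kcal/mol serves as the estimate of the one in the conductor-like model of toluene, plus or minus 0.4 kcal/mol, the farthest that the span runs from its median; the margin is on the shift alone, not on how true the continuum model is. On the present step 6.1 kcal/mol plus 1.5 kcal/mol comes out at 7.6 kcal/mol; computed in the conductor-like model of toluene, the barrier is 7.7 kcal/mol; the two lie 0.1 kcal/mol apart, inside the margin; with nothing added the gap would be 1.6 kcal/mol.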